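The bonds to be made in `O=C1CC[N+:3](=[CH2:5])[N-:1]1.CO[C:8]#[C:7]C>>CO[C:8]1=[C:7](C)[N:1]2C(=O)CC[N:3]2[CH2:5]1` are C5-C8 and N1-C7, and none has to be broken. The step drawn here, read from left to right, is a 1,3-dipolar cycloaddition of an azomethine imine to an alkyne. The azomethine imine is built on a five-membered ring of N1, N3, two methylene carbons and a carbonyl carbon, and the carbonyl carbon is bonded directly to N1. N1 carries the formal negative charge. N3 carries the formal positive charge and a double bond to C5, a methylene carbon outside the ring. The alkyne has its triple bond between C8 and C7; C8 bears a methoxy group and C7 bears a methyl group. The methylene carbon C5 bonds to the methoxy-bearing C8, and N1 bonds to the methyl-bearing C7. C5-N3 drops to a single bond, and C8-C7 drops to a double bond. The product contains a new five-membered ring of N1, N3, C5, C8 and C7, which shares both nitrogen atoms with the original ring, and it carries no formal charges. Both barriers count from the separated molecules, at B3LYP-D3(BJ)/def2-SVP in the gas phase, with geometries and harmonic frequencies of that level; in this class two molecules meet at the saddle point. The zero-point energy is the vibrational energy left at absolute zero; the saddle point's share less the starting point's is added to the electronic barrier. With zero-point energy the barrier of this step reads 5.8 kcal/mol, in electronic energy 4.7 kcal/mol: they differ by the correction, +1.1 kcal/mol. Over 392 counted steps of the class: a median correction of +1.0 kcal/mol, +0.7 kcal/mol to +1.4 kcal/mol for four in five; this step's correction lies inside that range. For a further step of the class: its electronic barrier plus 1.0 kcal/mol, margin 0.4 kcal/mol: enough in at least four of five counted steps. This step's own sum, 5.7 kcal/mol, misses the computed 5.8 kcal/mol by 0.1 kcal/mol: inside the margin.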